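`C[C-:9]([CH:1]=[CH2:6])[N+:8](C)=[CH2:7]>>C[C:9]1=[CH:1][CH2:6][CH2:7][N:8]1C`

`C[Si](C)(C)[C-:9]([CH:1]=[CH2:6])[N+:8](C)=[CH2:7]>>C[Si](C)(C)[C:9]1=[CH:1][CH2:6][CH2:7][N:8]1C`

Each of the two reactions drawn here, read from left to right, is a 1,5-electrocyclisation of a C-vinyl azomethine ylide.

What stays the same in both reactions is the reacting chain. In each reactant, C9 bears a formal negative charge and is bonded to N8, which bears a formal positive charge, carries a methyl group and is joined by a double bond to the methylene end C7. C9 also holds a vinyl group, in which C1 is double-bonded to the terminal methylene C6. The chain of reacting atoms thus runs C7, N8, C9, C1, C6. For both members, the one bond drawn as new is C7-C6, which joins the two ends of that chain, and no bond breaks. In the same step, N8-C7 drops to a single bond, C1-C6 drops to a single bond, and C9-C1 rises to a double bond. Each product is a neutral five-membered ring of N8, C9, C1, C6 and C7, with its double bond between C9 and C1 and a methyl group on N8. The one group that differs stands on C9: a methyl group in the methyl member, a trimethylsilyl group in the trimethylsilyl member. It sits on a reacting atom that is one atom removed from each end of the new bond, and it stays there in the product.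

The level and the medium stay the same throughout: B3LYP-D3(BJ)/def2-SVP, in the gas phase; a gap is called only where it is larger than 1.0 kcal/mol; both kinds of energy rest on the geometries computed at B3LYP-D3(BJ)/def2-SVP, and the harmonic frequencies are computed there too; a barrier means, for both members, the height above the reactant at its lowest located minimum; for the free energies every molecule counts as an ideal gas at 1 atm and 298.15 K.

For the methyl member the barrier in electronic energy is 12.9 kcal/mol, for the trimethylsilyl member it is 9.2 kcal/mol; the gap is 3.7 kcal/mol, and the lower barrier is the trimethylsilyl member's.

In free energy the calculation gives 13.1 kcal/mol for the methyl member and 8.6 kcal/mol for the trimethylsilyl member: the trimethylsilyl member has the lower barrier, by 4.5 kcal/mol.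

The change from electronic energy to free energy moves the methyl member's barrier by +0.2 kcal/mol and the trimethylsilyl member's by -0.6 kcal/mol; the trimethylsilyl member's barrier less the methyl member's makes a gap of -3.7 kcal/mol before the change and of -4.5 kcal/mol after, a move of 0.8 kcal/mol.

With 123 pairs of 79 reactions of this class counted, 0.3 kcal/mol is the median size of a barrier's move and 0.3 kcal/mol that of a gap's; eight of ten gaps move by 0.6 kcal/mol or less; among the 61 pairs with a called gap in electronic energy the order is the same in free energy for 58, the other way round for none and too close to call for 3; this pair is one of those counted.

With a further pair of the class in view, the gap in electronic energy stands for the gap in free energy, give or take 0.6 kcal/mol in eight cases of ten; a single barrier moves no further here than a gap: 0.3 kcal/mol in the median against 0.3 kcal/mol; none of these numbers says how accurate the harmonic treatment is.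

With 0.8 kcal/mol, the move of this pair's gap lies beyond the allowance of 0.6 kcal/mol; the order of the two holds, with the trimethylsilyl member the lower in electronic energy as in free energy.

How often such an estimate holds was counted on some computed cases of the class; for further cases it may hold less often.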